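`CC(=O)[N-:6]/[N+:5](C)=[N:9]/C1CC1.Cl[C:4]#[CH:2]`

The bonds in question are N9-C4 and N6-C2, which have to be made, and N9-N5 and C4-C2, which are reduced in order; no bond is broken outright, and all four are read from the drawn step: `CC(=O)[N-:6]/[N+:5](C)=[N:9]/C1CC1.Cl[C:4]#[CH:2]>>CC(=O)[N:6]1[N:5](C)[N:9](C2CC2)[C:4](Cl)=[CH:2]1`. The step drawn here, read from left to right, is a 1,3-dipolar cycloaddition of an azimine to an alkyne.

The azimine `CC(=O)[N-:6]/[N+:5](C)=[N:9]/C1CC1` is an open chain of three nitrogen atoms, N6, N5 and N9. N6 is a chain end: it carries the formal negative charge and an acetyl group, bonded through the carbonyl carbon. N5 is the central atom: it carries the formal positive charge and a methyl group. N9 is the other chain end: it is doubly bonded to N5 and carries a cyclopropyl group, a three-membered carbon ring attached through one of its carbons. The two ends of the chain are therefore unlike as drawn.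

The alkyne `Cl[C:4]#[CH:2]` is chloroethyne, and its two ends are also unlike. C4 carries chlorine, C2 carries hydrogen, and the two carbons are triply bonded.

The drawn step pairs these ends in one specific way. N9, the end with the cyclopropyl group, meets C4, the carbon with chlorine, and the new bond N9-C4 forms. N6, the end with the acetyl group, meets C2, the carbon with hydrogen, and the new bond N6-C2 forms. N5 takes on no new partner. N9-N5 drops to a single bond. C4-C2 drops to a double bond.

What is new in the product `CC(=O)[N:6]1[N:5](C)[N:9](C2CC2)[C:4](Cl)=[CH:2]1` is a five-membered ring of three nitrogen and two carbon atoms, with its one double bond between C4 and C2 and no formal charge drawn on any atom.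

B3LYP-D3(BJ)/def2-SVP, gas phase, for energies, geometries and harmonic frequencies alike; in this class two molecules meet at the saddle point, and both barriers count from the separated molecules. The energy that vibrations keep at absolute zero, the zero-point energy, differs between starting point and saddle point: that difference is added. The barrier goes from 7.2 kcal/mol in electronic energy to 8.2 kcal/mol with zero-point energy: by +1.0 kcal/mol. In the 338 reactions counted for this class the median correction is +1.0 kcal/mol, four in five from +0.7 kcal/mol to +1.3 kcal/mol. A margin of 0.3 kcal/mol around the electronic barrier plus 1.0 kcal/mol took in at least four in five of these reactions: keep it for a further reaction. For this reaction the sum is 8.2 kcal/mol, the computed barrier 8.2 kcal/mol: a gap of 0.0 kcal/mol, inside the margin.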